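`C=C[C:8](C(=O)OC)=[N+:2]=[N-:9].FC(F)[C:4]#[CH:5]`

Five atoms make up the ring in which the bonds change: C8, N2, N9, C4 and C5. For the difluoromethyl member the reaction is drawn as `C=C[C:8](C(=O)OC)=[N+:2]=[N-:9].FC(F)[C:4]#[CH:5]>>C=C[C@:8]1(C(=O)OC)[N:2]=[N:9][C:4](C(F)F)=[CH:5]1`, and for the cyanomethyl member as `C=C[C:8](C(=O)OC)=[N+:2]=[N-:9].N#CC[C:4]#[CH:5]>>C=C[C@:8]1(C(=O)OC)[N:2]=[N:9][C:4](CC#N)=[CH:5]1`. In both, the diazo ester `C=C[C:8](=[N+:2]=[N-:9])C(=O)OC` meets a terminal triple bond. C8 carries the ester group and a vinyl group, and N9 is the outer nitrogen. Two bonds form, C8-C5 and N9-C4, while C8-N2 drops to a single bond and C4-C5 to a double bond.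

The two partners, `[CH:5]#[C:4]C(F)F` and `[CH:5]#[C:4]CC#N`, differ in one group only, the one on C4: difluoromethyl in one, cyanomethyl in the other. That group therefore sits right on an atom that gains a bond, and the neighbouring atom C5, which holds the hydrogen, gains the other new bond. What does swapping this group do to the barrier? What does the transition state look like in each member? How far has each new bond come there?

For all that comes next, energies are given in electronic energy at ωB97M-V/def2-TZVP//B3LYP-D3(BJ)/def2-SVP in the gas phase and a barrier is counted from the separated molecules, unless something else is named. In the calculation, from the cyanomethyl member to the difluoromethyl member the barrier in electronic energy above the separated molecules at ωB97M-V/def2-TZVP//B3LYP-D3(BJ)/def2-SVP in the gas phase goes down by 1.4 kcal/mol, from 18.3 kcal/mol to 16.9 kcal/mol.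

Now the transition states. In the difluoromethyl member the ester carbonyl on C8 stands s-trans, and in the cyanomethyl member it stands s-trans as well. The changed group stands on C4. The bond to ask about next is N9-C4, and then C8-C5 on the neighbouring atom. Bond orders are Wiberg bond orders in the IAO basis, at B3LYP-D3(BJ)/def2-SVP. The two members are about the same in the mean share of their change in bond order that the two forming bonds have made, the share of its change in bond order that C8-C5 has made, the share of its change in bond order that N9-C4 has made and the synchronicity, all at the transition state. As for the place of the saddle point on the path, the transition state is early in both members.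

Where does the step end? The reaction energy in electronic energy between the separate, relaxed molecules of the two sides at ωB97M-V/def2-TZVP//B3LYP-D3(BJ)/def2-SVP in the gas phase for the cyanomethyl member, -46.0 kcal/mol, and that for the difluoromethyl member, -45.6 kcal/mol, are about the same.

One more pair of barriers comes from the calculation that built the structures. The barrier in electronic energy above the separated molecules at B3LYP-D3(BJ)/def2-SVP in the gas phase for the cyanomethyl member, 14.4 kcal/mol, and that for the difluoromethyl member, 13.4 kcal/mol, are about the same.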